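`CS[C:5](=[S:1])[O:8][CH2:4][CH2:9]C(F)(F)C(F)(F)F>>CS[C:5]([SH:1])=[O:8].FC(F)(F)C(F)(F)[CH:9]=[CH2:4]`

`CS[C:5](=[S:1])[O:8][CH2:4][CH2:9]CC#N>>CS[C:5]([SH:1])=[O:8].N#CC[CH:9]=[CH2:4]`

Taken from left to right as drawn, the one reaction is a Chugaev elimination and so is the other.

The pentafluoroethyl member and the cyanomethyl member share the same working end, and I read it as I read any substrate: C5 carries S1 through a double bond and O8 through a single bond, O8 sits on C4, C4 sits on C9, and C9 carries H9. That one molecule is all that stands on the left-hand side of each reaction. The right-hand side has two molecules. One holds C5, S1, O8 and H9 and is the same in both reactions. The other is an alkene built on C4 and C9. In both reactions the right-hand side has a new bond, H9-S1, while C9-H9 and C4-O8 are gone. C4-C9 rises to a double bond, O8-C5 rises to a double bond, and C5-S1 drops to a single bond. The one group that is changed is the group on C9: pentafluoroethyl in the pentafluoroethyl member, cyanomethyl in the cyanomethyl member. On the left-hand side it sits directly on C9, an atom whose bonds change, and on the right-hand side it sits on C9 of the alkene.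

The level B3LYP-D3(BJ)/def2-SVP and electronic energy are common to the four reaction energies; both reaction energies are defined alike: the difference between the separate, relaxed molecules of the two sides, with the left-hand side subtracted; reactants and products keep their gas-phase structures, and the solvent model is applied to these in a single-point calculation; a difference of 1.0 kcal/mol or less is too close to call; above that, the lower reaction energy is the more negative or less positive one. The pentafluoroethyl member's reaction energy in the gas phase amounts to 17.8 kcal/mol, the cyanomethyl member's to 16.0 kcal/mol: the cyanomethyl member is lower in reaction energy by 1.8 kcal/mol. In a conductor-like polarizable continuum model of toluene the pentafluoroethyl member shows a reaction energy of 17.2 kcal/mol, the cyanomethyl member one of 15.6 kcal/mol, so that the cyanomethyl member lies 1.6 kcal/mol lower. On paper, the cyanomethyl member's reaction forwards and the pentafluoroethyl member's backwards add up to an exchange, whose energy is the cyanomethyl member's reaction energy less the pentafluoroethyl member's. As the medium changes, the pentafluoroethyl member's reaction energy shifts by -0.6 kcal/mol, the cyanomethyl member's by -0.4 kcal/mol; that takes the difference from -1.8 kcal/mol to -1.6 kcal/mol: a change of 0.2 kcal/mol. From 92 reactions of this class 75 pairs were formed and counted: this change of medium shifts a reaction energy by 0.6 kcal/mol and the difference within a pair by 0.2 kcal/mol, median sizes; in eight pairs out of ten the difference changes by at most 0.5 kcal/mol; ranking is possible in the gas phase for 61 pairs: in the conductor-like model of toluene the ranking comes out the same in 60, opposite in none, too close to call in 1; that count includes this pair. If a further pair from the class is to be judged, take the difference in the conductor-like model of toluene to be its value in the gas phase: within 0.5 kcal/mol of that value eight times out of ten; in 60 of the 61 ranked pairs the lower member stays the same; for a single reaction energy the median shift is 0.6 kcal/mol, two times the difference's 0.2 kcal/mol or more; the counts compare one setting with the other and give no verdict on the continuum model. Held against that rule, this pair's difference changes by 0.2 kcal/mol, within the rule's 0.5 kcal/mol; the cyanomethyl member stays the lower member, in the gas phase and in the conductor-like model of toluene.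

How often such an estimate holds was counted on some computed cases of the class; for further cases it may hold less often.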